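`C[c:5]1[cH:7][n:4]o[c:8]1N`

Both reactions share one skeleton and one set of bond changes. A five-membered ring holds an oxygen joined to N4 on one side and to C8 on the other; C8 carries an amino group, C5 carries a methyl group, and C7 sits between C5 and N4. In each case the ring atoms N4 and C8, both already bonded to the ring oxygen, become bonded to each other. The C8-N4 bond forms, and with it a three-membered ring of C8, N4 and oxygen appears inside the original frame. The drawn structures also relocate the unsaturation. C8-C5 drops to a single bond, the bond between C5 and C7 rises to a double bond, and C7-N4 drops to a single bond. For the hydrogen member the step reads `C[c:5]1[cH:7][n:4]o[c:8]1N>>C[C:5]1=[CH:7][N:4]2O[C:8]21N`, and for the methyl member `C[c:7]1[n:4]o[c:8](N)[c:5]1C>>C[C:7]1=[C:5](C)[C@@:8]2(N)O[N:4]12`.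

The one difference lies at C7, which bears hydrogen in `C[c:5]1[cH:7][n:4]o[c:8]1N` and a methyl group in `C[c:7]1[n:4]o[c:8](N)[c:5]1C`. C7 takes no part in the new bond. It is attached directly to N4, one end of that bond, and it belongs to two of the bonds whose order changes. Three questions are open. How high is the climb to so compact a ring closure, and what does the group on C7 do to it? Does the geometry around the new bond at the saddle point respond to the exchange? Where does the step end in energy for each member?

A convention for the energies is needed at this point: unless something else is named, an energy here is an electronic energy at ωB97M-V/def2-TZVP on geometries from B3LYP-D3(BJ)/def2-SVP in the gas phase, and a barrier is counted from the minimum at the reactant end of the path. On the question of the climb, the calculation gives that from the hydrogen member to the methyl member the barrier in electronic energy above the minimum at the reactant end of the path at ωB97M-V/def2-TZVP//B3LYP-D3(BJ)/def2-SVP in the gas phase goes down by 1.6 kcal/mol, from 77.8 kcal/mol to 76.2 kcal/mol.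

The bond to ask about next is C8-N4, whose nitrogen end is the neighbour of the exchanged group. For what concerns the progress of a bond, bond orders are Wiberg bond orders in the IAO basis, at B3LYP-D3(BJ)/def2-SVP. According to the calculation, the two members are about the same in the C8-N4 distance and the share of its change in bond order that C8-N4 has made, all at the transition state. As to the place of the saddle point along the path, the transition state is central in both members.

What remains is the energy of the bicyclic products, `CC1=CN2OC12N` and `CC1=C(C)[C@@]2(N)ON12`, relative to their starting rings. The calculation finds that the reaction energy in electronic energy between the minima at the two ends of the path at ωB97M-V/def2-TZVP//B3LYP-D3(BJ)/def2-SVP in the gas phase for the methyl member, 63.8 kcal/mol, is lower than that for the hydrogen member, 65.2 kcal/mol.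

The geometries' own level offers a further view of the climb. For the parent compound the calculation gives an 80.9 kcal/mol barrier in electronic energy above the minimum at the reactant end of the path at B3LYP-D3(BJ)/def2-SVP in the gas phase for the hydrogen member. With the methyl group on C7 it gives a 79.3 kcal/mol barrier in electronic energy above the minimum at the reactant end of the path at B3LYP-D3(BJ)/def2-SVP in the gas phase for the methyl member.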